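`O=[C:2]1[O:8][C@H:1]2[CH:9]=[CH:11][C@:5]1(C(F)(F)F)[C:4](c1ccco1)=[CH:7]2`

I begin with what is drawn. C5 carries the trifluoromethyl group and is bonded to the carbonyl carbon C2. C4, right beside C5, carries the furan ring. C1 carries a hydrogen and the lactone oxygen O8. Now I write out the step: `O=[C:2]1[O:8][C@H:1]2[CH:9]=[CH:11][C@:5]1(C(F)(F)F)[C:4](c1ccco1)=[CH:7]2>>O=[C:2]=[O:8].FC(F)(F)[c:5]1[cH:11][cH:9][cH:1][cH:7][c:4]1-c1ccco1`. The step drawn here, read from left to right, is a retro-Diels-Alder loss of carbon dioxide from the bicyclic adduct of a 2-pyrone and an alkyne.

Both C5-C2 and C1-O8 must break. The carbon ring runs C1, C9, C11, C5, C4, C7. Its two double bonds are C9-C11 and C4-C7. On the right it is a benzene ring, and C2 leaves with both oxygens as carbon dioxide.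

What should that cost? The forecaster pictured the lactone carbon-oxygen bond going first, with the carbon-carbon bond following. The forecaster expected the furan ring to help the transition state a little through delocalization. The forecaster reasoned that so stable a product should ease the climb. The forecaster reasoned that a new benzene ring and a very stable small molecule should make the step strongly downhill.

Now I need energies. Barriers are counted from the reactant at its lowest located minimum; unless something else is named they are given in electronic energy, in the gas phase, at ωB97M-V/def2-TZVP//B3LYP-D3(BJ)/def2-SVP. How high is the climb? The calculation finds a barrier of 18.9 kcal/mol in electronic energy above the reactant at its lowest located minimum at ωB97M-V/def2-TZVP//B3LYP-D3(BJ)/def2-SVP in the gas phase. The blind forecast of 25.0 kcal/mol for the barrier in electronic energy above the reactant at its lowest located minimum at ωB97M-V/def2-TZVP//B3LYP-D3(BJ)/def2-SVP in the gas phase came out 6.1 kcal/mol too high.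

Next I keep the geometries fixed and change the method. With the saddle point and the minima on both sides kept as optimised at B3LYP-D3(BJ)/def2-SVP, the barrier in electronic energy above the reactant at its lowest located minimum in the gas phase comes to 13.5 kcal/mol at B3LYP-D3(BJ)/def2-SVP, 11.9 kcal/mol at B3LYP-D3(BJ)/def2-TZVP, 19.9 kcal/mol at M06-2X/6-31G(d), 17.8 kcal/mol at ωB97X-D/def2-TZVP and 18.9 kcal/mol at ωB97M-V/def2-TZVP. I measure each shift from the geometry's own level. I take the same functional first, and going from B3LYP-D3(BJ)/def2-SVP to B3LYP-D3(BJ)/def2-TZVP//B3LYP-D3(BJ)/def2-SVP, in electronic energy in the gas phase, lowers the barrier, counted from the reactant at its lowest located minimum, by 1.6 kcal/mol. Then I switch functional, and going from B3LYP-D3(BJ)/def2-SVP to M06-2X/6-31G(d)//B3LYP-D3(BJ)/def2-SVP, in electronic energy in the gas phase, raises the barrier, counted from the reactant at its lowest located minimum, by 6.4 kcal/mol. One more switch, and going from B3LYP-D3(BJ)/def2-SVP to ωB97X-D/def2-TZVP//B3LYP-D3(BJ)/def2-SVP, in electronic energy in the gas phase, raises the barrier, counted from the reactant at its lowest located minimum, by 4.3 kcal/mol.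

The medium comes last. Going from the gas phase to a conductor-like polarizable continuum model of acetonitrile at B3LYP-D3(BJ)/def2-SVP, in electronic energy, lowers the barrier, counted from the reactant at its lowest located minimum, by 1.2 kcal/mol. For the same solvent, going from the gas phase to the SMD (solvation model based on density) continuum model of acetonitrile at B3LYP-D3(BJ)/def2-SVP, in electronic energy, moves the barrier, counted from the reactant at its lowest located minimum, by 0.9 kcal/mol, which counts as about the same. For the second solvent, going from the gas phase to a conductor-like polarizable continuum model of toluene at B3LYP-D3(BJ)/def2-SVP, in electronic energy, moves the barrier, counted from the reactant at its lowest located minimum, by 0.6 kcal/mol, which counts as about the same. With its other model, going from the gas phase to the SMD (solvation model based on density) continuum model of toluene at B3LYP-D3(BJ)/def2-SVP, in electronic energy, moves the barrier, counted from the reactant at its lowest located minimum, by 0.5 kcal/mol, which counts as about the same.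

Where does the step lead? The path has a -48.9 kcal/mol reaction energy in electronic energy between the minima at the two ends of the path at ωB97M-V/def2-TZVP//B3LYP-D3(BJ)/def2-SVP in the gas phase. The geometry's own level gives a -54.4 kcal/mol reaction energy in electronic energy between the minima at the two ends of the path at B3LYP-D3(BJ)/def2-SVP in the gas phase. The separated molecules give a -45.6 kcal/mol reaction energy in electronic energy between the separate, relaxed molecules of the two sides at ωB97M-V/def2-TZVP//B3LYP-D3(BJ)/def2-SVP in the gas phase. The blind forecast of -45.0 kcal/mol for the reaction energy in electronic energy between the separate, relaxed molecules of the two sides at ωB97M-V/def2-TZVP//B3LYP-D3(BJ)/def2-SVP in the gas phase came out 0.6 kcal/mol too high, which counts as a hit.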